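`c1ccc(Br)[c:3]([CH:8]2[CH2:1][CH2:7][N:2]([CH2:6][CH2:4]2)[C@@H:5]2C[C@H]3[C@@H](CCCC3)C[C@@H]2O)c1`

Every bond stays in place across this step, and the fused carbocyclic rings, the hydroxyl on the carbon next to C5 and the ortho-bromophenyl group on C8 keep their connections throughout. The molecule is `c1ccc(Br)[c:3]([CH:8]2[CH2:1][CH2:7][N:2]([CH2:6][CH2:4]2)[C@@H:5]2C[C@H]3[C@@H](CCCC3)C[C@@H]2O)c1`. The moving part is the ring traced by C7-C1-C8-C4-C6-N2. What happens here is a piperidine ring passing out of its chair. In the chair, C3 on C8 is equatorial and C5 on N2 is axial. A chair with an axial group need not be the lower of the ring's two chairs. Both geometries and energies come from OrbMol v2, a neural network potential.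

The forecaster read the starting chair as already burdened, with the branched ring carbon C5 on N2 pressing against the axial hydrogens on C1 and C4. Flattening around N2 and twisting the ring looked likely to swing C5 away from those hydrogens, releasing part of that strain on the way up and lowering both the barrier and the end point below the values for an unstrained saturated ring. Nitrogen, with a lone pair in place of a substituent and shorter bonds to carbon, seemed to promise a slightly cheaper torsional passage as well. The bromophenyl group on C8 was judged a minor player, staying roughly pseudo-equatorial, with the ortho bromine adding at most a small penalty if the ring crowded it. The neighbouring hydroxyl was thought able to keep donating a hydrogen bond to the nitrogen lone pair in both forms, though some weakening was likely to give back a little of the relief. The fused carbocyclic rings were treated as spectators apart from their bulk. On that reasoning the forecaster settled on a barrier somewhat below the unstrained figure and a twist-boat lying above the start.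

The potential aims to copy ωB97M-V in def2-TZVPD. The ring begins as a chair and ends as a twist-boat. The total of the bond angles around N2 moves from about 335° through 345° at the transition state to about 340°. The ring's puckering amplitude goes from 0.55 Å in the chair to 0.55 Å in the transition structure and to 0.78 Å in the twist-boat. Values are gas-phase electronic energy, measured from the starting minimum. The calculation found a climb of 10.8 kcal/mol to the saddle point. The barrier belongs to one initial conformer. The guess of 8.8 kcal/mol for the barrier proved 2.0 kcal/mol too low. The step ends 4.1 kcal/mol above its start. The twist-boat then faces a barrier of 6.7 kcal/mol for the way back. For end minus start the forecast came to 3.2 kcal/mol, 0.9 kcal/mol too low. This is the first leg of a ring inversion; the way on to the other chair was not computed.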